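`CC(C)(C)/[N:1]=[C:7](\C)[N-:8][N+:2]#[C:5]C`

How high is the barrier of this step, and how does that number depend on the kind of energy, the level and the medium? In the reactant, N1 carries a tert-butyl group and is double-bonded to C7. C7 carries a methyl group and is joined to N8, the atom with the formal negative charge. N8 is bonded to N2, the atom with the formal positive charge, and N2 is triple-bonded to C5, which carries the second methyl group. The step is drawn as `CC(C)(C)/[N:1]=[C:7](\C)[N-:8][N+:2]#[C:5]C>>CC(C)(C)[n:1]1[c:5](C)[n:2][n:8][c:7]1C`. C5-N1 forms. The product has a five-membered ring of three nitrogen atoms and two carbon atoms. How far above the reactant does the saddle point lie? How does that figure move from one kind of energy to the next, and from one level or medium to another?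

As drawn, from left to right, this step is a ring closure of an N-imidoyl nitrile imine to a 4H-1,2,4-triazole.

Barriers are counted from the reactant at its lowest located minimum; unless something else is named they are given in electronic energy, in the gas phase, at ωB97M-V/def2-TZVP//B3LYP-D3(BJ)/def2-SVP. The calculation finds a 3.0 kcal/mol barrier in electronic energy above the reactant at its lowest located minimum at ωB97M-V/def2-TZVP//B3LYP-D3(BJ)/def2-SVP in the gas phase. The first correction brings a 2.7 kcal/mol barrier in electronic energy with zero-point energy above the reactant at its lowest located minimum at ωB97M-V/def2-TZVP//B3LYP-D3(BJ)/def2-SVP in the gas phase. Thermal terms then bring a 2.1 kcal/mol barrier in enthalpy above the reactant at its lowest located minimum at ωB97M-V/def2-TZVP//B3LYP-D3(BJ)/def2-SVP in the gas phase.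

The free energy of activation is the difference in Gibbs free energy between the saddle point and the reactant, at a stated temperature and standard state. Here the computed figure is a 4.3 kcal/mol barrier in free energy (harmonic, 1 atm) above the reactant at its lowest located minimum at ωB97M-V/def2-TZVP//B3LYP-D3(BJ)/def2-SVP in the gas phase. At the geometry's own level, going from electronic energy to free energy (harmonic, 1 atm) at B3LYP-D3(BJ)/def2-SVP in the gas phase raises the barrier, counted from the reactant at its lowest located minimum, by 1.3 kcal/mol. The treatment of the low modes gives a 3.5 kcal/mol barrier in free energy (low modes after Grimme, 1 atm) above the reactant at its lowest located minimum at ωB97M-V/def2-TZVP//B3LYP-D3(BJ)/def2-SVP in the gas phase. At the geometry's own level again, going from electronic energy to free energy (low modes after Grimme, 1 atm) at B3LYP-D3(BJ)/def2-SVP in the gas phase moves the barrier, counted from the reactant at its lowest located minimum, by 0.5 kcal/mol, which counts as about the same. Moving the standard state brings a 4.3 kcal/mol barrier in free energy (harmonic, 1 M) above the reactant at its lowest located minimum at ωB97M-V/def2-TZVP//B3LYP-D3(BJ)/def2-SVP in the gas phase. With the low modes treated as before, the same move brings a 3.5 kcal/mol barrier in free energy (low modes after Grimme, 1 M) above the reactant at its lowest located minimum at ωB97M-V/def2-TZVP//B3LYP-D3(BJ)/def2-SVP in the gas phase.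

Now the geometries stay and the level changes. Side by side, the barrier in electronic energy above the reactant at its lowest located minimum in the gas phase, always with the saddle point and the minima on both sides as optimised at B3LYP-D3(BJ)/def2-SVP, comes to 3.9 kcal/mol at B3LYP-D3(BJ)/def2-SVP, 4.4 kcal/mol at M06-2X/6-311+G(d,p), 3.7 kcal/mol at PBE0-D3(BJ)/def2-TZVP, 3.9 kcal/mol at ωB97X-D/def2-SVP and 3.0 kcal/mol at ωB97M-V/def2-TZVP. Each single-point level can then be set against the geometry's own. For the first comparison, going from B3LYP-D3(BJ)/def2-SVP to M06-2X/6-311+G(d,p)//B3LYP-D3(BJ)/def2-SVP, in electronic energy in the gas phase, moves the barrier, counted from the reactant at its lowest located minimum, by 0.5 kcal/mol, which counts as about the same. For the second, going from B3LYP-D3(BJ)/def2-SVP to PBE0-D3(BJ)/def2-TZVP//B3LYP-D3(BJ)/def2-SVP, in electronic energy in the gas phase, moves the barrier, counted from the reactant at its lowest located minimum, by 0.1 kcal/mol, which counts as about the same. For the third, going from B3LYP-D3(BJ)/def2-SVP to ωB97X-D/def2-SVP//B3LYP-D3(BJ)/def2-SVP, in electronic energy in the gas phase, moves the barrier, counted from the reactant at its lowest located minimum, by 0.1 kcal/mol, which counts as about the same.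

The medium is the last thing to vary. One continuum treatment comes first: going from the gas phase to a conductor-like polarizable continuum model of acetonitrile at B3LYP-D3(BJ)/def2-SVP, in electronic energy, moves the barrier, counted from the reactant at its lowest located minimum, by 0.6 kcal/mol, which counts as about the same. For the other model of that solvent, going from the gas phase to the SMD (solvation model based on density) continuum model of acetonitrile at B3LYP-D3(BJ)/def2-SVP, in electronic energy, moves the barrier, counted from the reactant at its lowest located minimum, by 0.8 kcal/mol, which counts as about the same. A second solvent enters next: going from the gas phase to a conductor-like polarizable continuum model of toluene at B3LYP-D3(BJ)/def2-SVP, in electronic energy, moves the barrier, counted from the reactant at its lowest located minimum, by 0.3 kcal/mol, which counts as about the same. With its other model, going from the gas phase to the SMD (solvation model based on density) continuum model of toluene at B3LYP-D3(BJ)/def2-SVP, in electronic energy, moves the barrier, counted from the reactant at its lowest located minimum, by 0.7 kcal/mol, which counts as about the same.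

Where does the step lead? The step has a reaction energy in electronic energy between the minima at the two ends of the path at B3LYP-D3(BJ)/def2-SVP in the gas phase that comes to -53.3 kcal/mol. It also has a reaction energy in electronic energy between the minima at the two ends of the path at ωB97M-V/def2-TZVP//B3LYP-D3(BJ)/def2-SVP in the gas phase that comes to -60.2 kcal/mol.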